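`o1c(nnc1C[N:1]1Cc2ccccc2C1)-c1ccccc1.[CH3:7][Br:2]`

A: The bonds at stake are N1-C7 and C7-Br2, in `o1c(nnc1C[N:1]1Cc2ccccc2C1)-c1ccccc1.[CH3:7][Br:2]>>c1ccccc1-c1nnc(C[N+:1]2(Cc3ccccc3C2)[CH3:7])o1.[Br-:2]`. N1-C7 forms, and C7-Br2 breaks.

B: What differs between the two sides as drawn?

A: In the substrate N1 carries three carbons and no charge. In the product it carries four, C7 among them, with a formal positive charge, and Br2 stands alone as bromide. In kind, the step is a halide displacement at carbon by a tertiary amine.

B: How high is the saddle point for this step? And does "the barrier" mean one number here, or several?

A: For the figures, barriers start from the separate molecules, in gas-phase electronic energy, if nothing else is said. Behind both geometries and energies stands the neural network potential OrbMol v2. The saddle point comes out with a barrier of 24.2 kcal/mol, in electronic energy, above the isolated molecules. The path was followed from a single initial conformer.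

B: That is the bare electronic energy. Free energy is the next kind to ask about. How are the soft vibrations handled there?

A: In the treatment after Grimme, the entropy of each vibration lies between that of a harmonic oscillator and that of a free rotor, and the softer the vibration, the closer it comes to the rotor, while zero-point energy and enthalpy stay harmonic.

B: And the figure for the saddle point?

A: Free energy gives it a barrier of 37.3 kcal/mol, in free energy (Grimme's treatment of low modes, 1 atm and 298 K), above the isolated molecules. Free energy instead of electronic energy lifts the barrier from the isolated molecules by 13.1 kcal/mol.

B: Now the zero. What happens if the two partners are counted as one bound pair, in place of two separated molecules? Take electronic energy again.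

A: The saddle point then carries a barrier of 27.6 kcal/mol, in electronic energy, above the complex of the two partners. Counting from the partners' complex instead of the separate molecules puts 3.4 kcal/mol on the electronic barrier.

B: And the same count in free energy?

A: There the saddle point carries a barrier of 31.1 kcal/mol, in free energy, above the two partners' complex. The potential imitates ωB97M-V/def2-TZVPD.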